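`C[C:2]1([C:4](=O)c2ccncc2)[CH:6]=[CH:8][CH:9]=[CH:7]1`

The question is how high the barrier of this step is, and how that figure depends on the way it is quoted. In the reactant, the ring carbon C2 carries a methyl group and the ketone carbon C4, whose other substituent is a pyridine ring. The ring neighbours of C2 are C6 and C7, and each of them is doubly bonded, C6 to C8 and C7 to C9. The step as drawn is `C[C:2]1([C:4](=O)c2ccncc2)[CH:6]=[CH:8][CH:9]=[CH:7]1>>C[C:2]1=[CH:7][CH:9]=[CH:8][C@@H:6]1[C:4](=O)c1ccncc1`. The step drawn here, read from left to right, is a [1,5]-sigmatropic shift of an acyl group around a cyclopentadiene ring. C4-C2 breaks and C4-C6 forms. C2-C7 and C8-C9 each rise to a double bond, while C6-C8 and C9-C7 each drop to a single bond. C2 keeps its methyl group, and C6 now bears the ketone and a hydrogen.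

What would one expect from these structures? The forecaster reasoned that the carbonyl group should overlap with the ring during the shift. The forecaster thought that the electron-poor pyridine ring would enhance this overlap and bring the barrier beneath that of a plain alkyl shift. The forecaster judged that a product with its methyl group on a ring double bond and no gem-disubstituted centre should lie downhill of the reactant.

An energy needs a setting. The setting, unless another is named: electronic energy, ωB97M-V/def2-TZVP//B3LYP-D3(BJ)/def2-SVP, the gas phase, with a barrier measured from the reactant at its lowest located minimum. For this shift the calculation finds a 29.3 kcal/mol barrier at ωB97M-V/def2-TZVP//B3LYP-D3(BJ)/def2-SVP in the gas phase, in electronic energy, above the reactant at its lowest located minimum. The blind forecast of 19.0 kcal/mol for the barrier in electronic energy above the reactant at its lowest located minimum at ωB97M-V/def2-TZVP//B3LYP-D3(BJ)/def2-SVP in the gas phase lies 10.3 kcal/mol under the calculated value.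

The kind of energy is the first thing to vary. Zero-point energy included, the saddle point comes out with a 27.7 kcal/mol barrier at ωB97M-V/def2-TZVP//B3LYP-D3(BJ)/def2-SVP in the gas phase, in electronic energy with zero-point energy, above the reactant at its lowest located minimum. Enthalpy yields a 27.7 kcal/mol barrier at ωB97M-V/def2-TZVP//B3LYP-D3(BJ)/def2-SVP in the gas phase, in enthalpy, above the reactant at its lowest located minimum. Harmonic free energy yields a 27.9 kcal/mol barrier at ωB97M-V/def2-TZVP//B3LYP-D3(BJ)/def2-SVP in the gas phase, in free energy (harmonic, 1 atm), above the reactant at its lowest located minimum. The other standard state gives a 27.9 kcal/mol barrier at ωB97M-V/def2-TZVP//B3LYP-D3(BJ)/def2-SVP in the gas phase, in free energy (harmonic, 1 M), above the reactant at its lowest located minimum. The treatment of low modes after Grimme places each vibration's entropy between that of a harmonic oscillator and that of a free rotor, closer to the rotor the softer the vibration, while zero-point energy and enthalpy stay harmonic. With this treatment the step has a 27.7 kcal/mol barrier at ωB97M-V/def2-TZVP//B3LYP-D3(BJ)/def2-SVP in the gas phase, in free energy (low modes after Grimme, 1 atm), above the reactant at its lowest located minimum. The matching figure for the other standard state is a 27.7 kcal/mol barrier at ωB97M-V/def2-TZVP//B3LYP-D3(BJ)/def2-SVP in the gas phase, in free energy (low modes after Grimme, 1 M), above the reactant at its lowest located minimum.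

The level of theory is the second thing to vary, on unchanged structures. On the geometries optimised at B3LYP-D3(BJ)/def2-SVP, the saddle point's and those of the minima on both sides, the barrier in electronic energy above the reactant at its lowest located minimum in the gas phase comes to 26.5 kcal/mol at B3LYP-D3(BJ)/def2-SVP, 26.1 kcal/mol at B3LYP-D3(BJ)/def2-TZVP, 25.7 kcal/mol at PBE0-D3(BJ)/def2-SVP and 29.3 kcal/mol at ωB97M-V/def2-TZVP. For the basis set, set against B3LYP-D3(BJ)/def2-SVP, B3LYP-D3(BJ)/def2-TZVP//B3LYP-D3(BJ)/def2-SVP moves the barrier, counted from the reactant at its lowest located minimum, by 0.4 kcal/mol: the two values count as about the same; both barriers are in electronic energy in the gas phase. For the functional, set against B3LYP-D3(BJ)/def2-SVP, PBE0-D3(BJ)/def2-SVP//B3LYP-D3(BJ)/def2-SVP moves the barrier, counted from the reactant at its lowest located minimum, by 0.8 kcal/mol: the two values count as about the same; both barriers are in electronic energy in the gas phase.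

That leaves the destination of the step. The shift has a reaction energy of -4.3 kcal/mol at ωB97M-V/def2-TZVP//B3LYP-D3(BJ)/def2-SVP in the gas phase, in electronic energy, between the minima at the two ends of the path. The geometry method returns a reaction energy of -5.6 kcal/mol at B3LYP-D3(BJ)/def2-SVP in the gas phase, in electronic energy, between the minima at the two ends of the path. The pair of structures has a reaction energy of -4.0 kcal/mol at ωB97M-V/def2-TZVP//B3LYP-D3(BJ)/def2-SVP in the gas phase, in electronic energy, between the reactant and the product, each at its lowest located minimum. The blind forecast of -3.0 kcal/mol for the reaction energy in electronic energy between the reactant and the product, each at its lowest located minimum at ωB97M-V/def2-TZVP//B3LYP-D3(BJ)/def2-SVP in the gas phase lies 1.0 kcal/mol over the calculated value and counts as a hit.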